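In the five-membered ring of `O=C([C:5]1=[CH:3][C@H:2](c2ccccc2)[S:4](=O)(=O)[CH2:9]1)C(F)(F)F`, the sulfur S4 carries two oxygens and is bonded to C2 and C9. C2 bears a phenyl group and C9 is a methylene. C3 is double bonded to C5, which bears the trifluoroacetyl group and also links to C9. Drawn out, the step is `O=C(C(F)(F)F)[C:5]1=[CH:3][C@H:2](c2ccccc2)[S:4](=O)(=O)[CH2:9]1>>O=C(C(F)(F)F)[C:5](/[CH:3]=[CH:2]/c1ccccc1)=[CH2:9].O=[S:4]=O`. The step drawn here, read from left to right, is a cheletropic loss of sulfur dioxide from a 3-sulfolene to a diene. C2-S4 and C9-S4 break, and sulfur dioxide leaves. C3-C5 drops to a single bond, while C2-C3 and C5-C9 each rise to a double bond.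

The forecaster reasoned that the phenyl group on C2 would spread out whatever develops at C2 as C2-S4 stretches, which should bring the barrier down. It thought the trifluoroacetyl group on C5 would trim the cost further by spreading the new pi density over the diene. The forecaster expected the reaction energy to stay uphill, since two carbon-sulfur bonds would be traded for only one extra carbon-carbon pi bond and stronger sulfur-oxygen bonding. It reasoned that the extended conjugation of the product would keep this cost in check.

How high is the climb? Barriers are counted from the reactant at its lowest located minimum; unless something else is named they are given in electronic energy, in the gas phase, at ωB97M-V/def2-TZVP//B3LYP-D3(BJ)/def2-SVP. The calculation finds a barrier in electronic energy above the reactant at its lowest located minimum at ωB97M-V/def2-TZVP//B3LYP-D3(BJ)/def2-SVP in the gas phase that comes to 30.2 kcal/mol. The blind forecast of 32.0 kcal/mol for the barrier in electronic energy above the reactant at its lowest located minimum at ωB97M-V/def2-TZVP//B3LYP-D3(BJ)/def2-SVP in the gas phase lies 1.8 kcal/mol over the calculated value and counts as a hit.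

Now the vibrations join the bare electronic energy. Going from electronic energy to electronic energy with zero-point energy at B3LYP-D3(BJ)/def2-SVP in the gas phase lowers the barrier, counted from the reactant at its lowest located minimum, by 1.5 kcal/mol, which leaves a barrier in electronic energy with zero-point energy above the reactant at its lowest located minimum at ωB97M-V/def2-TZVP//B3LYP-D3(BJ)/def2-SVP in the gas phase that comes to 28.7 kcal/mol. The next kind of energy is enthalpy. Going from electronic energy to enthalpy at B3LYP-D3(BJ)/def2-SVP in the gas phase lowers the barrier, counted from the reactant at its lowest located minimum, by 1.3 kcal/mol, and the climb stands as a barrier in enthalpy above the reactant at its lowest located minimum at ωB97M-V/def2-TZVP//B3LYP-D3(BJ)/def2-SVP in the gas phase that comes to 28.9 kcal/mol. Free energy brings a barrier in free energy (harmonic, 1 atm) above the reactant at its lowest located minimum at ωB97M-V/def2-TZVP//B3LYP-D3(BJ)/def2-SVP in the gas phase that comes to 28.1 kcal/mol. The other standard state gives a barrier in free energy (harmonic, 1 M) above the reactant at its lowest located minimum at ωB97M-V/def2-TZVP//B3LYP-D3(BJ)/def2-SVP in the gas phase that comes to 28.1 kcal/mol.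

Grimme's treatment of low modes gives each vibration an entropy between that of a harmonic oscillator and that of a free rotor, closer to the rotor the softer the vibration, and it leaves zero-point energy and enthalpy harmonic. That treatment yields a barrier in free energy (low modes after Grimme, 1 atm) above the reactant at its lowest located minimum at ωB97M-V/def2-TZVP//B3LYP-D3(BJ)/def2-SVP in the gas phase that comes to 28.3 kcal/mol. Its counterpart at the other standard state is a barrier in free energy (low modes after Grimme, 1 M) above the reactant at its lowest located minimum at ωB97M-V/def2-TZVP//B3LYP-D3(BJ)/def2-SVP in the gas phase that comes to 28.3 kcal/mol.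

The starting point of the count can change as well. A second starting point gives a barrier in electronic energy above the minimum at the reactant end of the path at ωB97M-V/def2-TZVP//B3LYP-D3(BJ)/def2-SVP in the gas phase that comes to 28.9 kcal/mol.

Where does the step lead? The path ends with a 10.8 kcal/mol reaction energy in electronic energy between the minima at the two ends of the path at ωB97M-V/def2-TZVP//B3LYP-D3(BJ)/def2-SVP in the gas phase. The step also shows a -1.3 kcal/mol reaction energy in electronic energy between the minima at the two ends of the path at B3LYP-D3(BJ)/def2-SVP in the gas phase. The calculation reaches a 17.1 kcal/mol reaction energy in electronic energy between the separate, relaxed molecules of the two sides at ωB97M-V/def2-TZVP//B3LYP-D3(BJ)/def2-SVP in the gas phase. The blind forecast of 10.0 kcal/mol for the reaction energy in electronic energy between the separate, relaxed molecules of the two sides at ωB97M-V/def2-TZVP//B3LYP-D3(BJ)/def2-SVP in the gas phase lies 7.1 kcal/mol under the calculated value.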